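Notes to self on the hydrogen double shift in `C[C@@H](O)[C@@H](O)C=O`. The forecaster could see the two structures, the list of bonds that change, and the level and medium. It could see no energy, no length and no geometry of the saddle point.

What the drawing says. The labelled reaction is `C[C@@H](O)[C@@H:4]([OH:5])[CH:7]=[O:9]>>C[C@@H](O)[C:4](=[O:5])[CH2:7][OH:9]`. C4 carries H4 and the hydroxyl oxygen O5, and O5 carries H5. Next to C4 sits the aldehyde carbon C7 with its oxygen O9. Two hydrogens move. C4-H4 breaks and C7-H4 forms. O5-H5 breaks and O9-H5 forms. C4-O5 rises to a double bond, and C7-O9 drops to a single bond. The product is `C[C@@H](O)C(=O)CO`. The six reacting atoms form one ring at the transition state.

The forecast. The forecaster reasoned that the two transfers would be coupled. It reasoned that C4 should take on carbonyl character as H4 leaves, so that O5 would have to give up H5. It reasoned likewise that O9 should accept that proton as H4 arrives at C7. The forecaster expected one event in which both hydrogens travel the same way. With nothing present to relay the proton, the forecaster expected an awkward passage for both hydrogens, so the barrier should be high. The forecaster thought that the neighbouring carbon might give some help to positive charge building on C4. On position, the forecaster reasoned that one carbonyl and one hydroxyl are traded for another such pair, so the driving force should be small and the transition state should be central. It expected H4 to be shared about evenly between its two carbons, and it guessed the C4-H4 length on that basis. It expected O9-H5 to be partly formed, with the proton somewhat ahead of the hydride.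

Now the calculation, geometry to start with. The saddle point shows lengths of 1.56 Å for C7-H4 and 1.06 Å for O9-H5 and 1.31 Å for C4-H4 and 1.56 Å for O5-H5 at the transition state. For reference, the path starts with C4-H4 measuring 1.11 Å at the reactant end of the path and ends with O9-H5 measuring 0.97 Å at the product end of the path. The saddle point has a single imaginary frequency of 903i cm-1, and the path runs in one stage.

For the bookkeeping of bond change, bond orders are Wiberg bond orders in the IAO basis and charges are IAO charges, at B3LYP-D3(BJ)/def2-SVP. On the proton side, O5-H5 has covered 77% of the way to its product bond order at the transition state, and O9-H5 has covered 75% of the way to its product bond order. On the carbon side, C4-H4 has covered 44% of the way to its product bond order, and C7-H4 has covered 33% of the way to its product bond order. As for the sequence, along the path O5-H5 and O9-H5 change together, and along the path C4-H4 lags behind O9-H5. Over the four bonds, on average the four forming and breaking bonds stand at 57% of their change in bond order at the transition state.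

Then the energies. The convention for these notes: the level is ωB97M-V/def2-TZVP//B3LYP-D3(BJ)/def2-SVP in the gas phase and the energies are given in electronic energy, unless something else is named; a barrier is counted from the minimum at the reactant end of the path. The calculation gives a barrier of 43.7 kcal/mol in electronic energy above the minimum at the reactant end of the path at ωB97M-V/def2-TZVP//B3LYP-D3(BJ)/def2-SVP in the gas phase. Across the methods, on this one geometry the barrier in electronic energy above the minimum at the reactant end of the path in the gas phase comes to 41.9 kcal/mol at B3LYP-D3(BJ)/def2-SVP, 44.7 kcal/mol at M06-2X/def2-TZVP and 43.7 kcal/mol at ωB97M-V/def2-TZVP. For the balance between the two ends the calculation gives a reaction energy of -3.0 kcal/mol in electronic energy between the minima at the two ends of the path at ωB97M-V/def2-TZVP//B3LYP-D3(BJ)/def2-SVP in the gas phase.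

Verdicts, item by item. On the climb: the blind forecast of 48.0 kcal/mol for the barrier in electronic energy above the minimum at the reactant end of the path at ωB97M-V/def2-TZVP//B3LYP-D3(BJ)/def2-SVP in the gas phase came out 4.3 kcal/mol too high. On where the saddle point lies: the blind forecast that the transition state would be central holds: the saddle point is central. On the new bond to oxygen: the blind forecast of 1.20 Å for O9-H5 at the transition state came out 0.14 Å too long, which counts as a hit. On the bond that C4 gives up: the forecast of 1.38 Å for C4-H4 came out 0.07 Å too long, which counts as a hit.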